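I start with what is drawn. The diene is `C/C=C/C=C/OC`, the other molecule `CC=O`. With labels, the diene reads `CO/[CH:6]=[CH:1]/[CH:3]=[CH:8]/C`. C6 carries a methoxy group. C8, the other end of the chain, carries a methyl group. C1 and C3 sit between them, each with a hydrogen only. In the aldehyde, `C[CH:7]=[O:4]`, C7 holds a methyl group and is doubly bonded to O4.

Now the product, `CO[C@@H:6]1[CH:1]=[CH:3][C@H:8](C)[C@H:7](C)[O:4]1`. I go through the bonds one at a time. C8-C7 forms. C6-O4 forms. C8-C3 drops to a single bond. C1-C6 drops to a single bond. C7-O4 drops to a single bond. C3-C1 rises to a double bond. So a ring closes, with one oxygen in it. At the saddle point the reacting atoms form a ring of six atoms, and its shape is endo.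

How high is the barrier? And how does the number depend on the level that is named beside it? I need a convention before any energy: what follows is electronic energy at B3LYP-D3(BJ)/def2-SVP in the gas phase wherever nothing else is named, with each barrier counted from the separated molecules. The saddle point and the minima on both sides were optimised at that level, and every other level is a single point on those geometries.

I take the geometry's own level to begin with. The climb comes out as a barrier of 15.8 kcal/mol in electronic energy above the separated molecules at B3LYP-D3(BJ)/def2-SVP in the gas phase. For the whole step I note a -24.6 kcal/mol reaction energy in electronic energy between the separate, relaxed molecules of the two sides at B3LYP-D3(BJ)/def2-SVP in the gas phase.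

Next I take away the dispersion term and keep the rest. That leaves a barrier of 23.8 kcal/mol in electronic energy above the separated molecules at B3LYP/def2-SVP//B3LYP-D3(BJ)/def2-SVP in the gas phase. As for the term itself, at B3LYP-D3(BJ)/def2-SVP, in electronic energy, the D3(BJ) dispersion term lowers the barrier, counted from the separated molecules, by 8.0 kcal/mol.

Now the two remaining levels, one basis set after the other. The calculation finds a barrier of 20.2 kcal/mol in electronic energy above the separated molecules at ωB97X-D/6-311+G(d,p)//B3LYP-D3(BJ)/def2-SVP in the gas phase. Against the starting level, going from B3LYP-D3(BJ)/def2-SVP to ωB97X-D/6-311+G(d,p)//B3LYP-D3(BJ)/def2-SVP, in electronic energy in the gas phase, raises the barrier, counted from the separated molecules, by 4.3 kcal/mol. The reaction energy here is a -25.6 kcal/mol reaction energy in electronic energy between the separate, relaxed molecules of the two sides at ωB97X-D/6-311+G(d,p)//B3LYP-D3(BJ)/def2-SVP in the gas phase.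

Then the other basis set, with a barrier of 21.8 kcal/mol in electronic energy above the separated molecules at ωB97X-D/def2-TZVP//B3LYP-D3(BJ)/def2-SVP in the gas phase. Beside it stands a -24.0 kcal/mol reaction energy in electronic energy between the separate, relaxed molecules of the two sides at ωB97X-D/def2-TZVP//B3LYP-D3(BJ)/def2-SVP in the gas phase. As for the shift, going from B3LYP-D3(BJ)/def2-SVP to ωB97X-D/def2-TZVP//B3LYP-D3(BJ)/def2-SVP, in electronic energy in the gas phase, raises the barrier, counted from the separated molecules, by 6.0 kcal/mol.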